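Which atoms take part in the step `C[CH3:4].CC(=O)[N:7]=[C:8]=N>>[H]/N=[C:8](/[NH:7]C(C)=O)[CH2:4]C`, and in which ring do their bonds change? At the saddle point the ring of the reacting atoms has four members: C4, H4, N7 and C8. In this step, as in every member of its class, a carbon-carbon bond forms, a hydrogen-nitrogen bond forms, a carbon-hydrogen bond breaks and a carbon-nitrogen double bond becomes a single bond; the members are steps that start from two molecules, all from a public data set and recomputed here. For the class it counts which bonds change and which of them share an atom, nothing else in the molecules; no member has more than 10 non-hydrogen atoms. One molecule, ethane `C[CH3:4]`, is two carbons joined by a single bond, each carrying three hydrogens. C4 is one of these carbons, so it bears a methyl group and three hydrogens, among them H4. The other molecule, `CC(=O)[N:7]=[C:8]=N`, is a carbodiimide, a chain of nitrogen, carbon and nitrogen joined by two double bonds. C8 is the middle carbon of that chain and bears nothing beyond its two nitrogens. N7 is one of these nitrogens and carries an acetyl group, whose carbonyl carbon is bonded directly to N7; the other nitrogen carries one hydrogen. The C4-H4 bond breaks, and N7-C8 drops to a single bond. Two bonds form, C4-C8 and N7-H4. In the product, `[H]/N=[C:8](\[CH2:4]C)[NH:7]C(C)=O`, C4 bears the methyl group, two hydrogens and C8; C8 bears C4, N7 and, by a double bond, the nitrogen with its hydrogen; N7 bears the former H4, the acetyl group and C8. One level throughout, B3LYP-D3(BJ)/def2-SVP, geometries and harmonic frequencies included; 298.15 K, ideal gases at 1 atm each; in this class two molecules meet at the saddle point; each barrier is taken from the separated molecules. Three terms lead from the electronic barrier to the free energy of activation: zero-point energy, thermal enthalpy, and minus the temperature times the entropy, each as a change. A correction of +8.7 kcal/mol leads from this step's barrier of 68.4 kcal/mol in electronic energy to 77.1 kcal/mol in free energy. Taken alone the entropy term amounts to +11.4 kcal/mol; joining two freely moving molecules into one unit at the saddle point trades translation and rotation for vibration. Four in five of 75 counted steps of the class show a correction from +7.4 kcal/mol to +11.2 kcal/mol, median +9.0 kcal/mol; this step's correction lies inside that range. A margin of 2.2 kcal/mol around the electronic barrier plus 9.0 kcal/mol took in at least four in five of these steps: keep it for a further step. Here: 68.4 kcal/mol plus 9.0 kcal/mol makes 77.4 kcal/mol, against 77.1 kcal/mol computed: 0.3 kcal/mol apart, inside the margin.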